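As drawn, the groups on and next to the reacting atoms can be read from the structures alone: `[CH:9]#[N+:2][NH-:4].CC(C)O[CH:7]=[CH2:5]>>CC(C)O[C@H:7]1[CH:9]=[N:2][NH:4][CH2:5]1`. The step drawn here, read from left to right, is a 1,3-dipolar cycloaddition of a nitrile imine to an alkene.

One reactant, `[CH:9]#[N+:2][NH-:4]`, is a chain of three heavy atoms, and it carries no substituent other than hydrogen. Its terminal carbon, C9, bears one hydrogen and is joined by a triple bond to N2. N2 bears no hydrogen and carries a formal positive charge. N4, at the other end of the chain, bears one hydrogen and a formal negative charge. The other reactant, `[CH2:5]=[CH:7]OC(C)C`, has a single substituent on its carbon-carbon double bond, and that substituent stands on C7: an isopropoxy group, attached through its oxygen, whose other neighbour is a carbon with two methyl groups. C7 also bears one hydrogen, and C5, its partner in the double bond, is a methylene end with two hydrogens.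

Two bonds form between the reactants. C9-C7 joins the carbon end of the chain to the carbon that bears the isopropoxy group, and N4-C5 joins the nitrogen end of the chain to the methylene end. C9-N2 drops to a double bond, and C7-C5 drops to a single bond. At the saddle point, the reacting atoms C9, N2, N4, C5 and C7 form a ring of five atoms.

The product, `CC(C)O[C@H:7]1[CH:9]=[N:2][NH:4][CH2:5]1`, holds a new ring of five atoms and carries no formal charge. In it, C9 keeps its hydrogen, N2 bears none, N4 keeps its hydrogen, C5 is a methylene group, and C7 bears hydrogen and the isopropoxy group and is drawn as a stereocentre of one configuration.

Counted from the separated molecules; in this class two molecules meet at the saddle point; all at B3LYP-D3(BJ)/def2-SVP, geometries and harmonic frequencies too, as ideal gases at 298.15 K and 1 atm each. The Gibbs free energy of activation is the electronic barrier plus the changes in zero-point energy and thermal enthalpy, plus the entropy term, which is minus the temperature times the change in entropy. 9.4 kcal/mol in electronic energy, 21.7 kcal/mol in free energy: a correction of +12.3 kcal/mol. The entropy term alone comes to +11.9 kcal/mol: at the saddle point two molecules move as one unit, and free motion has turned into vibration. 176 reactions of the class are counted: their median correction is +13.2 kcal/mol, and four of five run from +12.5 kcal/mol to +14.3 kcal/mol; here it lies under that range. Among these reactions a correction of +13.2 kcal/mol brought the electronic barrier to the one in free energy, within a margin of 1.1 kcal/mol, in at least four cases in five. This reaction's own sum, 22.6 kcal/mol, misses the computed 21.7 kcal/mol by 0.9 kcal/mol: inside the margin; the margin is the longer of that range's two sides from the median, so a reaction beyond the end nearer the median can still lie inside it.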